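What can be read off the drawings before anything is computed? The two reactants, `N#CC[C:6]1=[C:7](C(F)(F)F)[CH2:8][O:4][C:3](=O)[CH2:5]1` and `O=[C:3]1[CH2:5][C:6](c2ncco2)=[C:7](C(F)(F)F)[CH2:8][O:4]1`, are six-membered lactones. The ring runs through C3, O4, C8, C7, C6 and C5, and C7 bears a trifluoromethyl group in both. The one group that differs stands on C6: a cyanomethyl group, attached through a saturated carbon, in one member, and an oxazol-2-yl ring, attached directly, in the other.

Which bonds must change? C5-C3 and C8-O4 break, and carbon dioxide leaves behind a diene. C5-C6, C7-C8 and C3-O4 rise to double bonds and C6-C7 drops to a single bond. C6 is bonded to C5, so the varied group stands on an atom whose double bond moves, one atom from the breaking C5-C3 bond.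

What should such a group do? The forecaster reasoned that positive charge would gather on C6 as the bonds loosen. It thought the cyanomethyl group could not conjugate with C6, so the barrier would stay near that of the bare parent. The oxazol-2-yl ring should take up that charge through its ring oxygen lone pair and its extended pi system. The forecaster concluded that the oxazol-2-yl member would have the lower barrier by a clear margin.

The level is ωB97M-V/def2-TZVP//B3LYP-D3(BJ)/def2-SVP in the gas phase and the energies are given in electronic energy, unless something else is named; a barrier is counted from the reactant at its lowest located minimum. On the direction, the blind forecast that the oxazol-2-yl member would have the lower barrier does not hold: the barrier in electronic energy above the reactant at its lowest located minimum at ωB97M-V/def2-TZVP//B3LYP-D3(BJ)/def2-SVP in the gas phase for the cyanomethyl member, 45.6 kcal/mol, is lower than that for the oxazol-2-yl member, 47.2 kcal/mol. The barrier in electronic energy above the reactant at its lowest located minimum at ωB97M-V/def2-TZVP//B3LYP-D3(BJ)/def2-SVP in the gas phase of the oxazol-2-yl member lies 1.6 kcal/mol above that of the cyanomethyl member. The blind forecast of 2.0 kcal/mol for the gap by which the oxazol-2-yl member would lie below the other, both barriers taken in electronic energy above the reactant at its lowest located minimum at ωB97M-V/def2-TZVP//B3LYP-D3(BJ)/def2-SVP in the gas phase, came out 3.6 kcal/mol too large.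

What do the two transition states look like? Charges are IAO charges and bond orders are Wiberg bond orders in the IAO basis, at B3LYP-D3(BJ)/def2-SVP. The bond to ask about now is C5-C3, one atom from the varied group. C5-C3 at the transition state of the oxazol-2-yl member, 1.78 Å, is shorter than that bond at the transition state of the cyanomethyl member, 1.83 Å. And C8-O4, the other bond that breaks? C8-O4 at the transition state of the cyanomethyl member, 2.09 Å, is shorter than that bond at the transition state of the oxazol-2-yl member, 2.19 Å.

How far has each bond come within its own member? At the transition state of the cyanomethyl member, C8-O4 is further along than C5-C3, and at the transition state of the oxazol-2-yl member, C8-O4 is further along than C5-C3. Where on the path does the saddle point stand? The transition state is central in both members.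

Do the four atoms that lose a bond carry different charges? The two members are about the same in the charge on C5, the charge on C8, the charge on O4 and the charge on C3, all at the transition state.

Where does the step end? The reaction energy in electronic energy between the separate, relaxed molecules of the two sides at ωB97M-V/def2-TZVP//B3LYP-D3(BJ)/def2-SVP in the gas phase for the oxazol-2-yl member, 1.8 kcal/mol, is higher than that for the cyanomethyl member, 0.3 kcal/mol.

What do the barriers look like at the level used for the geometries? The barrier in electronic energy above the reactant at its lowest located minimum at B3LYP-D3(BJ)/def2-SVP in the gas phase for the cyanomethyl member, 40.3 kcal/mol, and that for the oxazol-2-yl member, 40.9 kcal/mol, are about the same.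

Does the C8-O4 distance at the transition state go along with the barrier here?

In this pair the lower barrier in electronic energy above the reactant at its lowest located minimum at ωB97M-V/def2-TZVP//B3LYP-D3(BJ)/def2-SVP in the gas phase goes with the shorter C8-O4 distance at the transition state.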